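`CCc1cc[c:7]([O:1]/[CH:8]=[N:3]/C)nc1`

What does this step do at C7, and how high is its barrier?

Let us start from the drawing: `CCc1cc[c:7]([O:1]/[CH:8]=[N:3]/C)nc1>>CCc1cc[c:7]([N:3](C)[CH:8]=[O:1])nc1`. C7 is a pyridine ring carbon with the ring nitrogen right beside it, and it carries O1. O1 is joined to C8, which bears one hydrogen and a double bond to N3. N3 carries a methyl group. On the other side of the arrow, C7 sits on N3, which keeps its methyl group and its link to C8, and C8 now has O1 as a doubly bonded oxygen. So C7-N3 forms and C7-O1 breaks. In the same step O1-C8 rises to a double bond and C8-N3 drops to a single bond. As drawn, from left to right, this step is a Chapman rearrangement.

Here is what one would expect from the structures alone. The forecaster reasoned that the ring nitrogen next to C7 would make C7 the electrophile and that N3 would be the nucleophile. It reasoned that N3 could reach C7 only through a cyclic arrangement of C7, O1, C8 and N3. The forecaster thought that this arrangement and the partial loss of ring conjugation at C7 would be the main source of the barrier. The forecaster expected one transition state on a path running in one stage. It argued that the ring nitrogen would stabilise a partly formed C7-N3 bond, so that C7-N3 should change before C7-O1. The forecaster judged that a product lying well below the reactant would keep the transition state from being late, and that it should stand near the middle.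

Now to the calculation. Unless the sentence names something else, read every energy as electronic energy at B3LYP-D3(BJ)/def2-SVP in the gas phase and every barrier as measured from the minimum at the reactant end of the path. Bond orders are Wiberg bond orders in the IAO basis and charges are IAO charges.

Look at C7-N3 and C7-O1 along the computed path: the point at 3% of the stretch of the path in which the bonds change has an electronic energy at B3LYP-D3(BJ)/def2-SVP in the gas phase of 20.7 kcal/mol above the minimum at the reactant end of the path, with 2.21 Å for C7-N3 (bond order 0.08), 1.44 Å for C7-O1 (0.89).

Where does the transition state lie? 36% of the stretch of the path in which the bonds change lies before the transition state. The blind forecast that the transition state would be central holds: at the transition state the two forming and breaking bonds stand, on average, at 45% of their change in bond order; under 40% counts as early and over 60% as late, so it is central; the per cent of the stretch measures something else, the place on the way.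

Do the two bonds at C7 change together or one after the other? At the transition state, C7-O1 and C7-N3 are about equally far along. C7-N3 is half changed at 39% of the stretch of the path in which the bonds change, and C7-O1 is half changed at 38% of that stretch. On their sequence: the blind forecast that C7-N3 would change before C7-O1 along the path stays open: the calculation does not settle it. As for the shape of the path, the forecast that the path would run in one stage holds: along the path the bonds change in one stage.

How high is the barrier? The calculation gives a barrier that comes to 41.5 kcal/mol above the minimum at the reactant end of the path, in electronic energy at ωB97M-V/def2-TZVP//B3LYP-D3(BJ)/def2-SVP in the gas phase. The path itself carries a barrier that comes to 39.6 kcal/mol above the minimum at the reactant end of the path, in electronic energy at B3LYP-D3(BJ)/def2-SVP in the gas phase. The blind forecast of 32.0 kcal/mol for the barrier in electronic energy above the minimum at the reactant end of the path at B3LYP-D3(BJ)/def2-SVP in the gas phase proved 7.6 kcal/mol too low.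

Look again at C7-N3 and C7-O1: the point at 76% of the stretch of the path in which the bonds change has an electronic energy at B3LYP-D3(BJ)/def2-SVP in the gas phase of 5.1 kcal/mol above the minimum at the reactant end of the path, with 1.51 Å for C7-N3 (bond order 0.91), 2.22 Å for C7-O1 (0.05). The path goes on beyond the point at 76% of that stretch: the energy there is still 30.0 kcal/mol above the minimum at the product end of the path. The step has a reaction energy that comes to -24.9 kcal/mol between the minima at the two ends of the path, in electronic energy at B3LYP-D3(BJ)/def2-SVP in the gas phase.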